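The reaction as drawn is `CC[C:3](CC)([CH2:5]C=O)[S@:2](C)=[O:9]>>CC[C:3](CC)=[CH:5]C=O.C[S:2][OH:9]`. C3 carries two ethyl groups and the sulfur S2, which also bears a methyl group and the oxygen O9. Next to C3 stands C5, which bears a formyl group and two hydrogens, one of them H5. As drawn, from left to right, this step is a sulfoxide syn elimination. In the drawn change, C3-S2 breaks, H5-C5 breaks and H5-O9 forms, while C5-C3 rises to a double bond and S2-O9 drops to a single bond. The two products are `CC[C:3](=[CH:5]C=O)CC` and `C[S:2][OH:9]`, the second with the former H5 on O9.

From these structures the forecaster reasoned that the heavy substitution at C3 would weaken C3-S2. It expected the flattening of C3 to help that bond break. The forecaster argued that H5 would be acidic next to the aldehyde group. It expected conjugation of the new double bond with that group to stabilise the path. The barrier should then lie below that of a plain alkyl sulfoxide. For the overall balance, the forecaster reasoned that a conjugated double bond and an oxygen-hydrogen bond would repay the carbon-sulfur and carbon-hydrogen bonds lost. It judged that the step would end uphill in electronic energy.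

Unless something else is named, an energy here is an electronic energy at ωB97M-V/def2-TZVP on geometries from B3LYP-D3(BJ)/def2-SVP in the gas phase and a barrier is counted from the reactant at its lowest located minimum. The calculation finds a barrier that comes to 20.2 kcal/mol above the reactant at its lowest located minimum, in electronic energy at ωB97M-V/def2-TZVP//B3LYP-D3(BJ)/def2-SVP in the gas phase. On the height of this saddle point, the blind forecast of 23.0 kcal/mol for the barrier in electronic energy above the reactant at its lowest located minimum at ωB97M-V/def2-TZVP//B3LYP-D3(BJ)/def2-SVP in the gas phase turned out 2.8 kcal/mol too high. Zero-point energy enters next and brings a barrier that comes to 17.1 kcal/mol above the reactant at its lowest located minimum, in electronic energy with zero-point energy at ωB97M-V/def2-TZVP//B3LYP-D3(BJ)/def2-SVP in the gas phase. The step to enthalpy leads to a barrier that comes to 16.8 kcal/mol above the reactant at its lowest located minimum, in enthalpy at ωB97M-V/def2-TZVP//B3LYP-D3(BJ)/def2-SVP in the gas phase. Free energy then yields a barrier that comes to 17.4 kcal/mol above the reactant at its lowest located minimum, in free energy (harmonic, 1 atm) at ωB97M-V/def2-TZVP//B3LYP-D3(BJ)/def2-SVP in the gas phase. The treatment of low modes comes next, with a barrier that comes to 17.3 kcal/mol above the reactant at its lowest located minimum, in free energy (low modes after Grimme, 1 atm) at ωB97M-V/def2-TZVP//B3LYP-D3(BJ)/def2-SVP in the gas phase.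

A standard state is the reference concentration of a free energy, and for dissolved species it is a fixed molarity in place of a fixed gas pressure. The change of reference brings a barrier that comes to 17.4 kcal/mol above the reactant at its lowest located minimum, in free energy (harmonic, 1 M) at ωB97M-V/def2-TZVP//B3LYP-D3(BJ)/def2-SVP in the gas phase. The series closes with a barrier that comes to 17.3 kcal/mol above the reactant at its lowest located minimum, in free energy (low modes after Grimme, 1 M) at ωB97M-V/def2-TZVP//B3LYP-D3(BJ)/def2-SVP in the gas phase.

The step has a reaction energy of -3.6 kcal/mol between the minima at the two ends of the path, in electronic energy at B3LYP-D3(BJ)/def2-SVP in the gas phase. It also has a reaction energy of 7.0 kcal/mol between the minima at the two ends of the path, in electronic energy at ωB97M-V/def2-TZVP//B3LYP-D3(BJ)/def2-SVP in the gas phase. The step ends with a reaction energy of 12.3 kcal/mol between the separate, relaxed molecules of the two sides, in electronic energy at ωB97M-V/def2-TZVP//B3LYP-D3(BJ)/def2-SVP in the gas phase. The blind forecast of 4.0 kcal/mol for the reaction energy in electronic energy between the separate, relaxed molecules of the two sides at ωB97M-V/def2-TZVP//B3LYP-D3(BJ)/def2-SVP in the gas phase turned out 8.3 kcal/mol too low.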